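Which bonds have to be made, and which broken, in `Fc1cc(F)cc([N+:7]#[C-:5])c1.Cl[c:3]1[n:10][n:6][c:1](Cl)[n:8][n:4]1>>Fc1cc(F)cc([N:7]=[C:5]2[C@@:3]3(Cl)[N:10]=[N:6][C@:1]2(Cl)[N:8]=[N:4]3)c1`? C5-C3 and C5-C1 are the two bonds that form, both at the isocyanide carbon C5, and no bond breaks. In the six-membered ring, C3-N4, C3-N10, N8-C1 and C1-N6 each drop to a single bond, while N4-N8 and N6-N10 each rise to a double bond. C5-N7 is a triple bond on the left of the arrow and a double bond on the right. C5 ends up as a one-carbon bridge between C3 and C1, and each of those two ring carbons keeps its chlorine.

As drawn, from left to right, this step is a [4+1] cycloaddition of an isocyanide to a 1,2,4,5-tetrazine.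

Where do the structures come from? The saddle point and the minima on both sides were optimised at B3LYP-D3(BJ)/def2-SVP. Every other level named from here on is a single point on those structures.

How high is the barrier at the level of the geometry itself, and what does the step release or cost? The setting, unless another is named: electronic energy, B3LYP-D3(BJ)/def2-SVP, the gas phase, with a barrier measured from the separated molecules. The calculation finds a barrier of 10.8 kcal/mol at B3LYP-D3(BJ)/def2-SVP in the gas phase, in electronic energy, above the separated molecules. Across the step it has a reaction energy of -5.6 kcal/mol at B3LYP-D3(BJ)/def2-SVP in the gas phase, in electronic energy, between the separate, relaxed molecules of the two sides. This barrier is the reference for each shift to come.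

What does B3LYP/6-31G(d) make of the same structures? Its single points give a barrier of 15.2 kcal/mol at B3LYP/6-31G(d)//B3LYP-D3(BJ)/def2-SVP in the gas phase, in electronic energy, above the separated molecules. For the step as a whole they give a reaction energy of -0.5 kcal/mol at B3LYP/6-31G(d)//B3LYP-D3(BJ)/def2-SVP in the gas phase, in electronic energy, between the separate, relaxed molecules of the two sides. With B3LYP-D3(BJ)/def2-SVP as the reference, B3LYP/6-31G(d)//B3LYP-D3(BJ)/def2-SVP gives a barrier, counted from the separated molecules, that is 4.4 kcal/mol higher, in electronic energy in the gas phase.

The next question goes to M06-2X/6-31G(d): how does the saddle point come out there? This single point has a barrier of 11.5 kcal/mol at M06-2X/6-31G(d)//B3LYP-D3(BJ)/def2-SVP in the gas phase, in electronic energy, above the separated molecules. The two sides of the arrow stand at a reaction energy of -7.5 kcal/mol at M06-2X/6-31G(d)//B3LYP-D3(BJ)/def2-SVP in the gas phase, in electronic energy, between the separate, relaxed molecules of the two sides. With B3LYP-D3(BJ)/def2-SVP as the reference, M06-2X/6-31G(d)//B3LYP-D3(BJ)/def2-SVP moves the barrier, counted from the separated molecules, by no more than 0.7 kcal/mol, in electronic energy in the gas phase: the two values count as about the same.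

Now the same method with another basis set: what does M06-2X/6-311+G(d,p) give? The saddle point stands at a barrier of 12.9 kcal/mol at M06-2X/6-311+G(d,p)//B3LYP-D3(BJ)/def2-SVP in the gas phase, in electronic energy, above the separated molecules. The step as drawn comes to a reaction energy of -5.9 kcal/mol at M06-2X/6-311+G(d,p)//B3LYP-D3(BJ)/def2-SVP in the gas phase, in electronic energy, between the separate, relaxed molecules of the two sides. With B3LYP-D3(BJ)/def2-SVP as the reference, M06-2X/6-311+G(d,p)//B3LYP-D3(BJ)/def2-SVP gives a barrier, counted from the separated molecules, that is 2.1 kcal/mol higher, in electronic energy in the gas phase.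

Two levels remain open, and the first question is what ωB97X-D/def2-SVP gives. Its answer for the saddle point is a barrier of 13.3 kcal/mol at ωB97X-D/def2-SVP//B3LYP-D3(BJ)/def2-SVP in the gas phase, in electronic energy, above the separated molecules. For the two sides of the arrow it has a reaction energy of -7.8 kcal/mol at ωB97X-D/def2-SVP//B3LYP-D3(BJ)/def2-SVP in the gas phase, in electronic energy, between the separate, relaxed molecules of the two sides. With B3LYP-D3(BJ)/def2-SVP as the reference, ωB97X-D/def2-SVP//B3LYP-D3(BJ)/def2-SVP gives a barrier, counted from the separated molecules, that is 2.5 kcal/mol higher, in electronic energy in the gas phase.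

And what of ωB97X-D/6-311+G(d,p), the last single point on these structures? The saddle point comes out with a barrier of 14.0 kcal/mol at ωB97X-D/6-311+G(d,p)//B3LYP-D3(BJ)/def2-SVP in the gas phase, in electronic energy, above the separated molecules. The step from the isocyanide and the ring to the bridged product stands at a reaction energy of -8.3 kcal/mol at ωB97X-D/6-311+G(d,p)//B3LYP-D3(BJ)/def2-SVP in the gas phase, in electronic energy, between the separate, relaxed molecules of the two sides. With B3LYP-D3(BJ)/def2-SVP as the reference, ωB97X-D/6-311+G(d,p)//B3LYP-D3(BJ)/def2-SVP gives a barrier, counted from the separated molecules, that is 3.2 kcal/mol higher, in electronic energy in the gas phase.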